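I start with what is drawn. One reaction is `C[C:8]#[N+:3][CH2-:5].COC(=O)C[C:1](C)=[CH2:2]>>COC(=O)C[C@@:1]1(C)[C:8](C)=[N:3][CH2:5][CH2:2]1`. The other is `C[C:8]#[N+:3][CH2-:5].C[C:1](C(=O)C(F)(F)F)=[CH2:2]>>C[C:8]1=[N:3][CH2:5][CH2:2][C@:1]1(C)C(=O)C(F)(F)F`. The dipole partner is identical in both: a methyl group on C8, then N3, then the methylene end C5 on N3. The alkene end C2 is a bare methylene in both. C1 carries a methyl group in both. In the (methoxycarbonyl)methyl member, C1 also carries that group, with a methylene between C1 and the ester carbonyl. In the trifluoroacetyl member, C1 carries a carbonyl carbon directly, and that carbonyl carbon bears the trifluoromethyl group. That is the one change. It sits on C1, an atom that gains a bond. Two bonds form: C8-C1 and C5-C2. C1-C2 drops to a single bond, and C8-N3 drops from a triple to a double bond. The product is drawn with a five-membered ring.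

Now I turn to what the forecaster reasoned from these structures. The forecaster reasoned that the ylide would act as a nucleophilic dipole. The forecaster judged that the surroundings of C1 would be closely similar in the two members. The forecaster concluded that any difference would have to come from the electronic character of the alkene. The trifluoroacetyl carbonyl should conjugate with the double bond and pull strongly on it. The ester behind its methylene could not conjugate, and that alkene should be a poor partner for the dipole. The forecaster expected the trifluoroacetyl member to have the lower barrier and guessed a size for the gap.

Unless something else is named, an energy here is an electronic energy at ωB97M-V/def2-TZVP on geometries from B3LYP-D3(BJ)/def2-SVP in the gas phase and a barrier is counted from the separated molecules. On the direction, the blind forecast that the trifluoroacetyl member would have the lower barrier holds: the barrier in electronic energy above the separated molecules at ωB97M-V/def2-TZVP//B3LYP-D3(BJ)/def2-SVP in the gas phase for the (methoxycarbonyl)methyl member, 5.8 kcal/mol, is higher than that for the trifluoroacetyl member, -3.8 kcal/mol. The blind forecast of 9.0 kcal/mol for the gap by which the trifluoroacetyl member would lie below the other, both barriers taken in electronic energy above the separated molecules at ωB97M-V/def2-TZVP//B3LYP-D3(BJ)/def2-SVP in the gas phase, came out 0.6 kcal/mol too small, which counts as a hit. From one member to the other, the barrier in electronic energy above the separated molecules at ωB97M-V/def2-TZVP//B3LYP-D3(BJ)/def2-SVP in the gas phase of the trifluoroacetyl member lies 9.6 kcal/mol below that of the (methoxycarbonyl)methyl member. I also look at the barriers one more way. The barrier in electronic energy above the separated molecules at B3LYP-D3(BJ)/def2-SVP in the gas phase for the (methoxycarbonyl)methyl member, 2.0 kcal/mol, is higher than that for the trifluoroacetyl member, -8.8 kcal/mol.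

Now the transition states, one bond at a time. The bond orders are of Wiberg's kind, in the IAO basis, at B3LYP-D3(BJ)/def2-SVP. I place them on the path: the transition state is early in both members. The changed group sits on C1. I ask about C8-C1 next. The share of its change in bond order that C8-C1 has made at the transition state of the (methoxycarbonyl)methyl member, 23%, is larger than that at the transition state of the trifluoroacetyl member, 7%. Then I go to the bare alkene end and C5-C2. The share of its change in bond order that C5-C2 has made at the transition state of the (methoxycarbonyl)methyl member, 25%, and that at the transition state of the trifluoroacetyl member, 22%, are about the same. Inside the (methoxycarbonyl)methyl member, C5-C2 and C8-C1 are about equally far along at the transition state of the (methoxycarbonyl)methyl member. I take the two bonds as a pair now. The mean share of their change in bond order that the two forming bonds have made at the transition state of the (methoxycarbonyl)methyl member, 24%, is larger than that at the transition state of the trifluoroacetyl member, 15%. How evenly do they change? The synchronicity at the transition state of the (methoxycarbonyl)methyl member, 0.97, is larger than that at the transition state of the trifluoroacetyl member, 0.50. And where does the step end? The reaction energy in electronic energy between the separate, relaxed molecules of the two sides at ωB97M-V/def2-TZVP//B3LYP-D3(BJ)/def2-SVP in the gas phase for the (methoxycarbonyl)methyl member, -77.1 kcal/mol, is lower than that for the trifluoroacetyl member, -75.0 kcal/mol.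

Does the share made by C8-C1 go along with the barrier here?

In this pair the lower barrier in electronic energy above the separated molecules at ωB97M-V/def2-TZVP//B3LYP-D3(BJ)/def2-SVP in the gas phase goes with the smaller share of its change in bond order that C8-C1 has made at the transition state.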